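Bonds to make and break in `[H]/N=[C:6](/N)[O:5][CH:4]=O>>[H]/N=[CH:6]/N.O=[C:4]=[O:5]`: C6-H4 forms, C4-H4 and C6-O5 break, and C4-O5 rises to a double bond. This step is classed by the bonds that change in it: a carbon-hydrogen bond forms, a carbon-hydrogen bond breaks, a carbon-oxygen bond breaks and a carbon-oxygen single bond becomes a double bond; the other members are steps that start from one molecule, taken from two public data sets and computed anew, that share this pattern. For the class it counts which bonds change and which of them share an atom, nothing else in the molecule; no member has more than 9 non-hydrogen atoms.

The reactant is one molecule, the formate ester of an isourea, and its drawing has no ring and no formal charge. C6 is the isourea carbon: it carries a doubly bonded imine nitrogen, which has one hydrogen, a singly bonded amino nitrogen, and the oxygen O5. C4 is the formyl carbon, bearing H4, a doubly bonded oxygen without a label, and O5. Each of these two carbons has three neighbours, and O5 is the one atom between them; C4 and C6 are not bonded to each other in the reactant. H4 is the one hydrogen on C4. At the saddle point the reacting atoms C4, O5, C6 and H4 form a ring of four atoms. Two molecules come out of the one. One product is formamidine, where C6 now bears the former H4 in place of O5. The other is carbon dioxide, where C4 has a double bond to each oxygen and no hydrogen.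

The two barriers are taken from the minimum at the reactant end of the path; one level serves throughout, B3LYP-D3(BJ)/def2-SVP, for geometries and harmonic frequencies too; free energies are for an ideal gas at 1 atm, 298.15 K; in this class one molecule passes through the saddle point. From electronic to Gibbs free energy a barrier adds three changes: zero-point energy, thermal enthalpy, and entropy times minus the temperature. In electronic energy the barrier is 58.1 kcal/mol, in free energy 53.9 kcal/mol: this step's correction comes to -4.2 kcal/mol. The entropy term alone comes to -0.2 kcal/mol: a single molecule keeps its translation and nearly all its rotation on the way to the saddle point. 63 steps of the class are counted: their median correction is -4.1 kcal/mol, and four of five run from -5.7 kcal/mol to -2.8 kcal/mol; this step's correction lies inside that range. To estimate a further step of this class, take 4.1 kcal/mol off its electronic barrier and expect to be within 1.6 kcal/mol, as for at least four in five counted steps. Checked on this step itself: 54.0 kcal/mol from the rule, 53.9 kcal/mol from the calculation, a distance of 0.1 kcal/mol, inside the margin.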